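For the reaction `C[C:8](C)=[S+:7][O-:1].COC[C:9](C(=O)OC)=[CH2:6]>>COC[C@@:9]1(C(=O)OC)[C:8](C)(C)[S:7][O:1][CH2:6]1`, which bonds change, and how high is the barrier of this step?

Two bonds have to be made, C8-C9 and O1-C6, and no bond is broken outright. C8-S7 drops to a single bond, and C9-C6 drops to a single bond. S7-O1 is drawn as a single bond on both sides.

The partner `C[C:8](C)=[S+:7][O-:1]` reads as a chain of three atoms. C8 carries two methyl groups and is double-bonded to S7, S7 bears the formal positive charge and is joined to O1, and O1 bears the formal negative charge. The ends of this chain are C8 and O1. The partner `[CH2:6]=[C:9](COC)C(=O)OC` brings a unit of two atoms, the double bond C9-C6. C6 is a methylene end, and C9 carries the methoxymethyl group and the methyl ester group.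

The pairing is the one drawn: the carbon end of the chain meets the substituted carbon C9, and the oxygen end meets the methylene end C6. The chain and the double bond are joined at both ends, so the product `COC[C@:9]1(C(=O)OC)[CH2:6][O:1][S:7][C:8]1(C)C` has a five-membered ring, which reads C9, C8, S7, O1, C6 going round. In this product S7 and O1 bear no formal charge. S7 is bonded to C8 and O1, and O1 links S7 to C6. C8 keeps both methyl groups, and C9 now has four different substituents and is a stereocentre. C8-C9 and O1-C6 form in the same step. At the saddle point the reacting atoms O1, C6, C9, C8 and S7 form a ring of five atoms, and the transition state is exo, with the ester carbonyl group s-trans to the reacting double bond C9-C6.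

What remains is the barrier of this step.

No structure was relaxed in a solvent: each number there rests on single points at the gas-phase geometries and is set against the gas phase; energies are electronic, at B3LYP-D3(BJ)/def2-SVP, the barrier counted from the complex of the two partners; 0.5 kcal/mol or less counts as about the same.

The calculation assigns the step a barrier of 17.0 kcal/mol in the gas phase.

In the conductor-like model acetonitrile raises the barrier by 1.7 kcal/mol and toluene raises it by 0.9 kcal/mol.

In SMD acetonitrile raises the barrier by 1.3 kcal/mol and toluene raises it by 0.6 kcal/mol.

The conductor-like model and SMD lie within 0.5 kcal/mol of each other in the barrier, for each solvent.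

C6 carries two hydrogens in both `C=C(COC)C(=O)OC` and `COC[C@]1(C(=O)OC)COSC1(C)C`.

Charges are IAO charges.

The labelled atoms are O1, S7 and C8 of `C[C:8](C)=[S+:7][O-:1]` and C6 and C9 of `[CH2:6]=[C:9](COC)C(=O)OC`; at them C8-C9 and O1-C6 form, and C8-S7 and C9-C6 drop to single bonds, with S7-O1 drawn single on both sides.

The labelled atoms bear 0.52 e less charge, whatever its sign, at the transition state than at the reactant end of the path.

Take 100 steps computed alike whose labelled atoms bear over 0.10 e less charge, signs aside, at the transition state: acetonitrile in the conductor-like model lowers the barrier in 31 of them, leaves it about the same in 35 and raises it in 34; this step is among the 34 with the higher barrier; in SMD acetonitrile raises this step's barrier. Oxidised sulfur needs a larger basis than def2-SVP. B3LYP-D3(BJ)/def2-SVP puts this step's gas-phase barrier too low: on the same geometries ωB97M-V/def2-TZVP gives 25.0 kcal/mol.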